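Question: how high is the barrier for the loss of `[N:1]#[N:2]` from `CCC[C:3]1=[CH:4][CH2:8][N:1]=[N:2][CH2:5]1`, and how far does that barrier differ from one level of theory to the next?

Answer: C8-N1 and C5-N2 break in the same step. N2-N1 rises to a triple bond and leaves as the nitrogen molecule. C8-C4 and C3-C5 each rise to a double bond, and C4-C3 drops to a single bond. The reactant is a six-membered ring that carries a propyl chain, and the ring opens to the diene `C=CC(=C)CCC`, with the propyl chain still in place.

The saddle point and the minima on both sides were optimised at B3LYP-D3(BJ)/def2-SVP in gas phase. Every other level here is a single point on those geometries. Three questions are open. How high is the barrier at the geometry's own level? What reaction energy belongs to the step there? What does each further level give, and by how much does its barrier differ?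

Barriers are counted from the reactant at its lowest located minimum; unless something else is named they are given in electronic energy, in the gas phase, at B3LYP-D3(BJ)/def2-SVP. For the geometry's own level, the calculation finds a barrier of 10.8 kcal/mol in electronic energy above the reactant at its lowest located minimum at B3LYP-D3(BJ)/def2-SVP in the gas phase. The step as a whole comes out with a -30.3 kcal/mol reaction energy in electronic energy between the separate, relaxed molecules of the two sides at B3LYP-D3(BJ)/def2-SVP in the gas phase.

The same functional with another basis set comes next, on the same structures. This single point yields a barrier of 9.1 kcal/mol in electronic energy above the reactant at its lowest located minimum at B3LYP-D3(BJ)/def2-TZVP//B3LYP-D3(BJ)/def2-SVP in the gas phase. For the whole step it yields a -36.4 kcal/mol reaction energy in electronic energy between the separate, relaxed molecules of the two sides at B3LYP-D3(BJ)/def2-TZVP//B3LYP-D3(BJ)/def2-SVP in the gas phase. What is the shift in the barrier? In electronic energy in the gas phase, the change from B3LYP-D3(BJ)/def2-SVP to B3LYP-D3(BJ)/def2-TZVP//B3LYP-D3(BJ)/def2-SVP lowers the barrier, counted from the reactant at its lowest located minimum, by 1.7 kcal/mol.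

Another single point comes next. Here the saddle point stands at a barrier of 9.7 kcal/mol in electronic energy above the reactant at its lowest located minimum at B3LYP/6-31G(d)//B3LYP-D3(BJ)/def2-SVP in the gas phase, and the two sides are separated by a -32.4 kcal/mol reaction energy in electronic energy between the separate, relaxed molecules of the two sides at B3LYP/6-31G(d)//B3LYP-D3(BJ)/def2-SVP in the gas phase. As for the shift, in electronic energy in the gas phase, the change from B3LYP-D3(BJ)/def2-SVP to B3LYP/6-31G(d)//B3LYP-D3(BJ)/def2-SVP lowers the barrier, counted from the reactant at its lowest located minimum, by 1.1 kcal/mol.

What remains is a level with another functional and its own basis set. The calculation arrives at a barrier of 12.8 kcal/mol in electronic energy above the reactant at its lowest located minimum at M06-2X/6-311+G(d,p)//B3LYP-D3(BJ)/def2-SVP in the gas phase. The step then carries a -35.0 kcal/mol reaction energy in electronic energy between the separate, relaxed molecules of the two sides at M06-2X/6-311+G(d,p)//B3LYP-D3(BJ)/def2-SVP in the gas phase. What is the last shift? In electronic energy in the gas phase, the change from B3LYP-D3(BJ)/def2-SVP to M06-2X/6-311+G(d,p)//B3LYP-D3(BJ)/def2-SVP raises the barrier, counted from the reactant at its lowest located minimum, by 2.0 kcal/mol.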